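In `CS[C:4]([O:7][CH2:6][C:9](c1ccncc1)=[CH2:8])=[S:3]`, C4 bears three groups: a methylsulfanyl group, the double-bonded sulfur S3, and O7. O7 is joined to the methylene carbon C6, and C6 is bonded to C9. C9 carries a pyridine ring, attached at the ring carbon opposite the nitrogen, and is double-bonded to the methylene end C8. The product as drawn is `CS[C:4](=[O:7])[S:3][CH2:8][C:9](c1ccncc1)=[CH2:6]`. As drawn, from left to right, this step is a [3,3] rearrangement of an O-allylic thiono compound to the S-allylic thiolo compound, drawn as one step.

Between these two structures, S3-C8 forms and O7-C6 breaks. At the thiocarbonyl end, C4-O7 rises to a double bond and S3-C4 drops to a single bond, which gives C4 a carbonyl oxygen and two sulfur atoms. In the three-carbon unit, C6-C9 rises to a double bond and C9-C8 drops to a single bond. The carbons that lose and gain a heteroatom, C6 and C8, are both methylene carbons, and the pyridine ring stands on C9 between them. At the saddle point, the reacting atoms S3, C4, O7, C6, C9 and C8 form a ring of six atoms, in the shape of a boat.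

A solvent model enters by single points alone, on the geometries optimised in the gas phase; every barrier is taken from the reactant at its lowest located minimum; the barriers told here are electronic energies, all at B3LYP-D3(BJ)/def2-SVP. The barrier of this step is 24.5 kcal/mol in the gas phase, 23.8 kcal/mol in a conductor-like polarizable continuum model of toluene; that makes a shift of -0.7 kcal/mol. Taking the 367 counted steps of the class together, the same change of medium shifts the barrier by -0.9 kcal/mol in the median, and by -1.3 kcal/mol to -0.3 kcal/mol in eight of ten; this step, itself counted, lies within that span. As for a further step of this class, the barrier in the conductor-like model of toluene is estimated as the one in the gas phase less 0.9 kcal/mol, the margin being 0.6 kcal/mol, the span's greatest distance from the median; the margin tells how well the one medium's barrier can stand in for the other's, nothing on the continuum model's accuracy; the margin of this class is larger than half of its median shift (0.6 kcal/mol against 0.9 kcal/mol): in eight of ten counted steps the barrier shifts the same way, by -1.3 kcal/mol at one end and -0.3 kcal/mol at the other. Carried out on this step, the rule gives 24.5 kcal/mol less 0.9 kcal/mol, that is 23.6 kcal/mol; computed in the conductor-like model of toluene, the barrier is 23.8 kcal/mol, so that 0.2 kcal/mol lies between the two, inside the margin; without the 0.9 kcal/mol of the rule the gap is 0.7 kcal/mol.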